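In `C[N:4]1[C:1](=O)[CH2:3][C@H:2]1c1cccc(C(F)(F)F)c1` a methyl group sits on the ring nitrogen N4 and a carbonyl oxygen sits on C1. Two hydrogens sit on C3, and C2 bears one hydrogen and a phenyl ring with a trifluoromethyl group at its meta position. The ring that holds these atoms has four members, N4, C1, C3 and C2, with N4 bound to both C1 and C2. It is a beta-lactam, and the amide link N4-C1 lies inside it. C2 is the one stereocentre as drawn.

What becomes of this ring? The whole reaction is `C[N:4]1[C:1](=O)[CH2:3][C@H:2]1c1cccc(C(F)(F)F)c1>>C[N:4]=[C:1]=O.FC(F)(F)c1cccc([CH:2]=[CH2:3])c1`.

Which bonds are involved? Two ring bonds break: C3-C1 and C2-N4. C3-C2 rises to a double bond, and N4-C1 rises to a double bond. No new bond joins atoms that were apart, and all four bonds of the ring take part.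

What are the two fragments? One is `C[N:4]=[C:1]=O`, methyl isocyanate, in which N4 keeps its methyl group and C1 keeps its oxygen. C1 stands between two double bonds there. The other is `[CH2:3]=[CH:2]c1cccc(C(F)(F)F)c1`, with the aryl group on C2 and a terminal methylene group at C3.

Does anything else happen in the step? Neither side carries a formal charge, and every atom of the reactant appears in one of the two products. The hydrogens stay where they are, one on C2 and two on C3.

How high is the barrier to this cleavage?

Each number in a solvent rests on single points at the gas-phase geometries, in electronic energy at B3LYP-D3(BJ)/def2-SVP, and is set against the gas phase; the barrier is counted from the minimum at the reactant end of the path; up to 0.5 kcal/mol counts as about the same. The calculation finds a barrier of 49.4 kcal/mol in the gas phase.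

The methyl group stays on N4 and the aryl group stays on C2 through this step.

With the conductor-like model, acetonitrile lowers the barrier by 1.6 kcal/mol; toluene lowers it by 0.8 kcal/mol. With SMD, acetonitrile lowers the barrier by 1.4 kcal/mol; toluene raises it by 0.1 kcal/mol: the second counts as about the same as in the gas phase.

The carbonyl oxygen stays on C1 through this step.

For toluene SMD leaves the barrier 0.9 kcal/mol above the conductor-like model's, the larger of the two gaps between the models. The charges are IAO charges.

The labelled atoms are the four ring atoms as drawn, C1, C2, C3 and N4, and at them C3-C1 and C2-N4 break, C3-C2 rises to a double bond and N4-C1 rises to a double bond.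

The labelled atoms bear 0.20 e more charge, whatever its sign, at the transition state than at the reactant end of the path. In every 100 steps computed alike whose labelled atoms bear over 0.10 e more charge, signs aside, at the transition state, acetonitrile in the conductor-like model lowers the barrier in 64, raises it in 15 and leaves it about the same in 21: this step belongs to the 64 with the lower barrier; in SMD acetonitrile lowers this step's barrier.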